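In `C[C:8](C)=[S+:9][O-:5].COC[C:3](C(=O)OC)=[CH2:6]>>COC[C@@:3]1(C(=O)OC)[O:5][S:9][C:8](C)(C)[CH2:6]1`, C8 carries two methyl groups and is joined to S9, which bears O5. On the alkene `[CH2:6]=[C:3](COC)C(=O)OC`, C6 is a bare methylene end, whereas C3 carries an ester group and a methoxymethyl group. As drawn, from left to right, this step is a 1,3-dipolar cycloaddition of a sulfine (a thiocarbonyl oxide) to an alkene. Two bonds form, C8-C6 and O5-C3, and a ring of five atoms closes through C3, O5, S9, C8 and C6. In the product `COC[C@:3]1(C(=O)OC)[CH2:6][C:8](C)(C)[S:9][O:5]1`, C3 carries the ester group, the methoxymethyl group, O5 and C6.

From these structures the forecaster reasoned that C8 would be the nucleophilic end of the dipole. It expected C8 to attack the unsubstituted end C6 and O5 to close onto C3. The ester group was thought to make C6 electrophilic. The two methyl groups and the new quaternary centre at C3 should cost energy at the transition state. The barrier should then lie somewhat above that of a small dipole meeting an activated alkene. The forecaster reasoned that a weak carbon-sulfur pi bond and the alkene pi bond would be traded for a carbon-carbon and a carbon-oxygen single bond. It expected that exchange to be strongly favourable. It expected the weak sulfur-oxygen linkage in the ring and the adjacent substituted centres to temper the gain. A clearly downhill step would be the outcome.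

Barriers are counted from the separated molecules; unless something else is named they are given in electronic energy, in the gas phase, at ωB97M-V/def2-TZVP//B3LYP-D3(BJ)/def2-SVP. This step's numbers are for its exo transition state. The calculation arrives at an 18.5 kcal/mol barrier in electronic energy above the separated molecules at ωB97M-V/def2-TZVP//B3LYP-D3(BJ)/def2-SVP in the gas phase. As to the height of this saddle point, the blind forecast of 17.0 kcal/mol for the barrier in electronic energy above the separated molecules at ωB97M-V/def2-TZVP//B3LYP-D3(BJ)/def2-SVP in the gas phase lies 1.5 kcal/mol under the calculated value and counts as a hit.

The same saddle point can be quoted in other kinds of energy. The first step away from the bare value brings a 20.2 kcal/mol barrier in electronic energy with zero-point energy above the separated molecules at ωB97M-V/def2-TZVP//B3LYP-D3(BJ)/def2-SVP in the gas phase. Next comes a 19.4 kcal/mol barrier in enthalpy above the separated molecules at ωB97M-V/def2-TZVP//B3LYP-D3(BJ)/def2-SVP in the gas phase. The free energy of activation is the difference in free energy between the saddle point and the separated molecules, the quantity that enters a rate expression. Its harmonic form gives a 34.1 kcal/mol barrier in free energy (harmonic, 1 atm) above the separated molecules at ωB97M-V/def2-TZVP//B3LYP-D3(BJ)/def2-SVP in the gas phase. Treating the low modes separately gives a 34.7 kcal/mol barrier in free energy (low modes after Grimme, 1 atm) above the separated molecules at ωB97M-V/def2-TZVP//B3LYP-D3(BJ)/def2-SVP in the gas phase. A change of standard state then yields a 32.2 kcal/mol barrier in free energy (harmonic, 1 M) above the separated molecules at ωB97M-V/def2-TZVP//B3LYP-D3(BJ)/def2-SVP in the gas phase. The same change applied to the Grimme treatment yields a 32.8 kcal/mol barrier in free energy (low modes after Grimme, 1 M) above the separated molecules at ωB97M-V/def2-TZVP//B3LYP-D3(BJ)/def2-SVP in the gas phase.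

The path ends at the ring. The step has a reaction energy of -23.0 kcal/mol in electronic energy between the minima at the two ends of the path at ωB97M-V/def2-TZVP//B3LYP-D3(BJ)/def2-SVP in the gas phase. The same step shows a reaction energy of -25.8 kcal/mol in electronic energy between the minima at the two ends of the path at B3LYP-D3(BJ)/def2-SVP in the gas phase. It also has a reaction energy of -30.9 kcal/mol in electronic energy between the separate, relaxed molecules of the two sides at ωB97M-V/def2-TZVP//B3LYP-D3(BJ)/def2-SVP in the gas phase. The blind forecast of -29.0 kcal/mol for the reaction energy in electronic energy between the separate, relaxed molecules of the two sides at ωB97M-V/def2-TZVP//B3LYP-D3(BJ)/def2-SVP in the gas phase lies 1.9 kcal/mol over the calculated value and counts as a hit.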